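Let us begin with what is on the board. The ring in `COC(OC)[C@@:8]1(C)[CH:7]=[CH:3][CH2:6][S:2]1(=O)=O` has five atoms, one of them sulfur. S2 is bonded to C6 and C8 and carries two oxygens. C6 is a methylene, joined to C3. C8 is the quaternary centre: it bears a methyl group and a dimethoxymethyl group, and it is joined to C7. C7 and C3 share the ring double bond. The second drawing, `COC(OC)[C@:8]1(C)[CH:7]=[CH:3][CH2:6][S:2]1(=O)=O`, has the same atoms and groups, with C8 drawn in the opposite sense. The two drawings are mirror images, and either enantiomer can take either of the two paths that follow.

Which bonds must change? C8-S2 breaks and C6-S2 breaks, which frees sulfur dioxide. C8-C7 rises to a double bond, C3-C6 rises to a double bond, and C7-C3 drops to a single bond. That list of bonds stands for both paths, and the fork lies in the geometry of the alkene. The E-alkene path is `COC(OC)[C@@:8]1(C)[CH:7]=[CH:3][CH2:6][S:2]1(=O)=O>>COC(OC)/[C:8](C)=[CH:7]/[CH:3]=[CH2:6].O=[S:2]=O`, and the Z-alkene path is `COC(OC)[C@:8]1(C)[CH:7]=[CH:3][CH2:6][S:2]1(=O)=O>>COC(OC)/[C:8](C)=[CH:7]\[CH:3]=[CH2:6].O=[S:2]=O`. On the E-alkene path the dimethoxymethyl carbon ends up trans to C3 across C8-C7, and on the Z-alkene path it ends up cis to C3.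

What would one expect from these structures alone? The forecaster reasoned that the ring opening must send one group on C8 inward, toward the forming diene. The methyl group would turn inward on the E-alkene path, and the dimethoxymethyl group would turn inward on the Z-alkene path. The forecaster thought that a methyl group would tolerate that position well. The forecaster reasoned that a branched carbon with two methoxy groups would pay a penalty on turning inward. The forecaster argued that the methoxy arms could turn away from the diene, and that this would limit the penalty. The forecaster expected that the E-alkene path would have the lower barrier. The forecaster also guessed a size for the gap.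

Barriers are counted from the reactant at its lowest located minimum; unless something else is named they are given in electronic energy, in the gas phase, at ωB97M-V/def2-TZVP//B3LYP-D3(BJ)/def2-SVP. The order of the two paths: the blind forecast that the E-alkene path would have the lower barrier holds: the barrier in electronic energy above the reactant at its lowest located minimum at ωB97M-V/def2-TZVP//B3LYP-D3(BJ)/def2-SVP in the gas phase on the Z-alkene path, 37.9 kcal/mol, is higher than that on the E-alkene path, 36.0 kcal/mol. The blind forecast of 2.5 kcal/mol for the gap by which the E-alkene path would lie below the other, both barriers taken in electronic energy above the reactant at its lowest located minimum at ωB97M-V/def2-TZVP//B3LYP-D3(BJ)/def2-SVP in the gas phase, came out 0.6 kcal/mol too large, which counts as a hit.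

Now we can write the outcome of the fork on the board. The E-alkene path is favoured over the Z-alkene path, of the paths computed. Side by side, the barrier in electronic energy above the reactant at its lowest located minimum at ωB97M-V/def2-TZVP//B3LYP-D3(BJ)/def2-SVP in the gas phase of the E-alkene path lies 1.9 kcal/mol below that of the Z-alkene path. We turn next to the products, taken as separate molecules. The reaction energy in electronic energy between the separate, relaxed molecules of the two sides at ωB97M-V/def2-TZVP//B3LYP-D3(BJ)/def2-SVP in the gas phase on the E-alkene path, 17.5 kcal/mol, is lower than that on the Z-alkene path, 18.7 kcal/mol. One more energy comparison belongs beside these: the barrier in electronic energy above the reactant at its lowest located minimum at B3LYP-D3(BJ)/def2-SVP in the gas phase on the Z-alkene path, 22.7 kcal/mol, and that on the E-alkene path, 22.0 kcal/mol, are about the same.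

Now the saddle points themselves. One convention comes first: the charges are IAO charges and the bond orders are of Wiberg's kind, in the IAO basis, at B3LYP-D3(BJ)/def2-SVP. The transition state is central in both paths. We look at the two bonds to sulfur, and here we find C8-S2 at 2.45 Å and C6-S2 at 2.25 Å at the E-alkene transition state. Across the fork we have C8-S2 at 2.29 Å and C6-S2 at 2.49 Å at the Z-alkene transition state. Let us set each bond beside its partner on the other path. For the quaternary end, C8-S2 at the Z-alkene transition state, 2.29 Å, is shorter than that bond at the E-alkene transition state, 2.45 Å. For the methylene end, C6-S2 at the Z-alkene transition state, 2.49 Å, is longer than that bond at the E-alkene transition state, 2.25 Å.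

Next we put the charges on the three atoms of those bonds beside each other. At the methylene carbon, the charge on C6 at the E-alkene transition state, -0.34 e, is more negative than that at the Z-alkene transition state, -0.29 e. The quaternary carbon gives a second pair: the charge on C8 at the Z-alkene transition state, -0.05 e, is more negative than that at the E-alkene transition state, -0.01 e. Sulfur completes the set: the charge on S2 at the Z-alkene transition state, 1.46 e, is more negative than that at the E-alkene transition state, 1.49 e.

Does the C6-S2 distance at the transition state go along with the barrier in this pair?

In this pair the lower barrier in electronic energy above the reactant at its lowest located minimum at ωB97M-V/def2-TZVP//B3LYP-D3(BJ)/def2-SVP in the gas phase goes with the shorter C6-S2 distance at the transition state.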